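`CC(=O)/[CH:8]=[N+:6](/C)[O-:2].C[C:9]#[C:5]CC#N>>CC(=O)[C@H:8]1[N:6](C)[O:2][C:5](CC#N)=[C:9]1C`

`CC(=O)/[CH:8]=[N+:6](/C)[O-:2].C[C:9]#[C:5]c1ccccn1>>CC(=O)[C@H:8]1[N:6](C)[O:2][C:5](c2ccccn2)=[C:9]1C`

One class holds both reactions shown: taken from left to right as drawn, either one is a 1,3-dipolar cycloaddition of a nitrone to an alkyne.

Both reactions use the same nitrone on the left-hand side: C8 carries a hydrogen and an acetyl group and is double-bonded to N6, N6 carries a methyl group and a positive charge, and O2, bonded to N6, carries the negative charge. Its partner in each case is an alkyne, with a triple bond between C9 and C5 and a methyl group on C9. The right-hand side of each reaction is one molecule, built around a five-membered ring of O2, N6, C8, C9 and C5. That molecule has two bonds that the left-hand side does not have: C8-C9 and O2-C5. No link between two atoms is gone from the drawing. C8-N6 drops to a single bond, C9-C5 is drawn as a double bond where the left-hand side has a triple bond, and the formal charges on N6 and O2 are gone.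

The one group that is changed is the substituent on C5. In the cyanomethyl member it is a methylene carbon bearing a cyano group; in the 2-pyridyl member it is a pyridine ring joined through the ring carbon next to its nitrogen. On each side of both reactions this group stands directly on C5, an atom whose bonds change: on the left-hand side C5 is an alkyne carbon, and on the right-hand side it is the ring carbon bonded to O2 and double-bonded to C9.

Lower means more negative or less positive, and a lower member is named only where the two differ by more than 1.0 kcal/mol; at neither level is a structure relaxed again: reactants and products stand as optimised at B3LYP-D3(BJ)/def2-SVP; one definition serves both members: right-hand side less left-hand side, taken between the separate, relaxed molecules of the two sides; neither the kind of energy nor the medium changes: each number is an electronic reaction energy in the gas phase.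

For the reaction energy at B3LYP-D3(BJ)/def2-SVP the calculation returns -47.7 kcal/mol for the cyanomethyl member and -49.3 kcal/mol for the 2-pyridyl member, so that the 2-pyridyl member lies 1.6 kcal/mol lower.

At B3LYP-D3(BJ)/def2-TZVP, -40.8 kcal/mol is computed as the reaction energy of the cyanomethyl member, -40.9 kcal/mol as that of the 2-pyridyl member: too close to call, the difference being 0.1 kcal/mol.

Subtracting the cyanomethyl member's reaction energy from the 2-pyridyl member's gives the energy of a formal exchange: the 2-pyridyl member's reaction forwards, the cyanomethyl member's backwards.

The shifts from B3LYP-D3(BJ)/def2-SVP to B3LYP-D3(BJ)/def2-TZVP are +6.9 kcal/mol (the cyanomethyl member) and +8.4 kcal/mol (the 2-pyridyl member); the difference was -1.6 kcal/mol and becomes -0.1 kcal/mol: a change of 1.5 kcal/mol.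

From 461 reactions of this class 482 pairs were formed and counted: by size, reaction energies shift by 7.5 kcal/mol in the median and differences change by 0.6 kcal/mol; eight in ten differences change by no more than 1.1 kcal/mol; ranking is possible at B3LYP-D3(BJ)/def2-SVP for 315 pairs: at B3LYP-D3(BJ)/def2-TZVP the ranking comes out the same in 285, opposite in none, too close to call in 30; this pair is one of the pairs counted for the class.

Given a further pair from this class, estimate the difference at B3LYP-D3(BJ)/def2-TZVP by the one at B3LYP-D3(BJ)/def2-SVP; eight times out of ten the two lie within 1.1 kcal/mol; the lower member stays the lower in 285 of 315 pairs that can be ranked; one reaction energy alone shifts by 7.5 kcal/mol in the median, at least double the 0.6 kcal/mol of a difference; the counts compare one setting with the other and give no verdict on either level.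

The rule, applied to this pair, misses by 1.5 kcal/mol, outside the 1.1 kcal/mol allowed; the 2-pyridyl member lies lower at B3LYP-D3(BJ)/def2-SVP, while at B3LYP-D3(BJ)/def2-TZVP no lower member can be named.

How often such an estimate holds was counted on some computed cases of the class; for further cases it may hold less often.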